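How high is the barrier when an aryl radical closes onto its own allyl group? Look at the step with me: `n1c(cnc2c1cc(C)c(c2)C)-c1ccc(c(OC[CH:7]=[CH2:8])[c:5]1)OC(C)=O>>c1(c(cc2ncc(nc2c1)-c1[c:5]2[CH2:8][CH:7]COc2c(cc1)OC(C)=O)C)C`. The change drawn is an attack of an aryl radical on an allyl group that closes a six-membered ring.

Now read the drawing. C5 is the radical carbon of the benzene ring, and it carries no hydrogen. On one side of it stands the ring carbon bearing the fused ring system with two nitrogens and two methyl groups; on the other side stands the ring carbon bearing the allyl oxygen. The next ring carbon around holds the ester group.

What has to change? One bond forms, C8-C5, between the radical carbon and the terminal methylene carbon C8. C8-C7 becomes a single bond, and the product carries its unpaired electron on C7. Nothing breaks.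

So you have two questions for the saddle point. How close have C5 and C8 come, and what has happened to C8-C7? The optimised structure has C8-C5 of length 2.33 Å in the transition structure, alongside C8-C7 measuring 1.34 Å at the transition state. Your comparison values are C8-C7 measuring 1.32 Å at the start of the path, then C8-C7 measuring 1.49 Å in the path's last minimum with C8-C5 at 1.51 Å in the path's last minimum.

And the energy? For what comes now, numbers mean gas-phase free energy (298 K, 1 atm, Grimme's treatment of low modes), measured from the path's first minimum. The neural network potential OrbMol v2 gave geometries and energies. What does closing the ring cost you? The computation gives a 7.4 kcal/mol barrier. And where does the step finish? It comes out with a -34.1 kcal/mol reaction energy, from the first minimum to the last. The barrier rests on one starting conformer. The potential mimics ωB97M-V/def2-TZVPD.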